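What can I read off this step from its structures, and how far can I carry a figure for it over to a further step of its class?

Take the groups at the reacting atoms one at a time, in `C[S@:3](=[O:2])[S:1][CH2:5]c1ccc(C(F)(F)F)cc1>>C[S:3][OH:2].FC(F)(F)c1ccc([CH:5]=[S:1])cc1`. S3 carries a methyl group, the doubly bonded O2 and S1, and it is drawn with a defined configuration. S1 is joined to S3 on one side and to C5 on the other. C5 is a methylene carbon: it holds H5, one further hydrogen and a benzene ring, and that ring bears a trifluoromethyl group in the position para to C5.

As drawn, from left to right, this step is a syn elimination of a thiosulfinate over five centres, giving a thiocarbonyl compound and a sulfenic acid.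

Now read along the left side slowly. Starting from H5, a chain runs through C5, S1 and S3 to O2, five atoms in all, and its two ends are the atoms that meet. On the product side H5-O2 is a new bond: H5 passes from C5 to O2. C5-H5 is lost, S1-S3 is lost as well, and one molecule becomes two. C5-S1 rises to a double bond, and S3-O2 drops to a single bond. One product, `C[S:3][OH:2]`, is the sulfenic acid: S3 holds the methyl group and O2, O2 holds the former H5, and S3 has no configuration drawn any more. The other product, `FC(F)(F)c1ccc([CH:5]=[S:1])cc1`, is the thiocarbonyl compound: S1 is a terminal atom bound to C5 alone, and C5 holds one hydrogen and the benzene ring with its trifluoromethyl group.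

Both levels are run on one set of geometries, from B3LYP-D3(BJ)/def2-SVP; a reaction energy is the difference between the separate, relaxed molecules of the two sides; electronic energies in the gas phase are used throughout. This step's reaction energy reads 18.1 kcal/mol at M06-2X/def2-TZVP and 19.9 kcal/mol at ωB97M-V/def2-TZVP: a shift of +1.8 kcal/mol. Among the 83 steps counted for this class, the median shift is +1.5 kcal/mol, with eight of ten between +0.9 kcal/mol and +2.0 kcal/mol; this step is among those counted and lies inside that span. As to a further step of the class, the estimate of the reaction energy at ωB97M-V/def2-TZVP is the value at M06-2X/def2-TZVP plus 1.5 kcal/mol, allowing 0.6 kcal/mol, as far as that span reaches from the median; it is the shift's spread that the margin measures: how near either level comes to the true value is another matter. For this step the rule yields 18.1 kcal/mol plus 1.5 kcal/mol, that is 19.6 kcal/mol; the value computed at ωB97M-V/def2-TZVP is 19.9 kcal/mol, a gap of 0.3 kcal/mol, inside the margin.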